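Take the structures as drawn, and look at which groups sit on the atoms that react: `C[CH:3]=[N+:2]=[N-:4].COC[C:5](C)=[S:8]>>COC[C@:5]1(C)[N:4]=[N:2][C@@H:3](C)[S:8]1`. In the left-hand molecule, C3 carries a methyl group and one hydrogen. It is double-bonded to N2, the middle atom of a three-atom chain, and N2 bears the positive formal charge. N4, at the open end of that chain, bears the negative formal charge. In the right-hand molecule, C5 is the carbon of the thiocarbonyl group. It carries a methyl group and a methoxymethyl group, whose methylene carbon stands directly on C5, with the ether oxygen one atom further out. S8 is joined to C5 alone.

Now compare the two sides of the arrow, as you can do with a pencil. Two bonds form: C3-S8 and N4-C5. C3-N2 drops to a single bond, and S8-C5 drops to a single bond. N2-N4 is drawn double on both sides. The formal charges on N2 and N4 are gone from the right-hand side. The product as drawn contains a five-membered ring. Walk round it and you meet C3, S8, C5, N4 and N2, then C3 again. In that ring, C3 and C5 are both drawn as stereocentres.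

The step drawn here, read from left to right, is a 1,3-dipolar cycloaddition of a diazo compound to a thiocarbonyl group.

You need two conventions for the walk along the path. What follows is electronic energy at B3LYP-D3(BJ)/def2-SVP in the gas phase wherever nothing else is named, with each barrier counted from the complex of the two partners. Also, the bond orders are of Wiberg's kind, in the IAO basis.

Keep your eye on the atom pairs C3 and S8, N4 and C5. At 25% of the stretch of the path in which the bonds change the electronic energy at B3LYP-D3(BJ)/def2-SVP in the gas phase is 3.3 kcal/mol above the complex of the two partners, with C3-S8 at 2.69 Å (bond order 0.14), N4-C5 at 2.47 Å (0.15).

Where does the transition state lie? The transition state lies at 41% of the stretch of the path in which the bonds change.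

How high does that saddle point stand? The calculation gives a 4.7 kcal/mol barrier in electronic energy above the complex of the two partners at B3LYP-D3(BJ)/def2-SVP in the gas phase, beside a 6.1 kcal/mol barrier in electronic energy above the complex of the two partners at ωB97M-V/def2-TZVP//B3LYP-D3(BJ)/def2-SVP in the gas phase.

And how do the two forming bonds stand at that saddle point? The two forming bonds have made 28% of their change in bond order at the transition state, on average: by that measure (under 40% early, over 60% late) it is early; where it lies on the way, in per cent of the stretch, is another measure. At the transition state, C3-S8 and N4-C5 are about equally far along. Along the path the bonds change in one stage.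

Beyond the saddle point, return to the same two pairs, C3 and S8, N4 and C5. At 74% of the stretch of the path in which the bonds change the electronic energy at B3LYP-D3(BJ)/def2-SVP in the gas phase is 6.2 kcal/mol below the complex of the two partners, with C3-S8 at 2.16 Å (bond order 0.73), N4-C5 at 1.88 Å (0.68). The point at 74% of that stretch is not the path's end: its energy stands 20.0 kcal/mol above the minimum at the product end of the path. The calculation finds a reaction energy in electronic energy between the minima at the two ends of the path at B3LYP-D3(BJ)/def2-SVP in the gas phase that comes to -26.2 kcal/mol. For steps of this kind the more reliable ωB97M-V/def2-TZVP puts the reaction energy about 8 kcal/mol lower than B3LYP-D3(BJ)/def2-SVP does, which would make it about -34 kcal/mol for this step.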